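`Clc1ccc(/[CH:4]=[S+:6]/[O-:2])cc1.c1coc([C:3]#[CH:7])n1>>Clc1ccc([C@@H:4]2[S:6][O:2][CH:7]=[C:3]2c2ncco2)cc1`

`CC(C)/[CH:4]=[S+:6]/[O-:2].c1coc([C:3]#[CH:7])n1>>CC(C)[C@@H:4]1[S:6][O:2][CH:7]=[C:3]1c1ncco1`

Read from left to right, both reactions drawn here are of one class: each is a 1,3-dipolar cycloaddition of a sulfine (a thiocarbonyl oxide) to an alkyne.

The single change between the two structures is the group on C4: the 4-chlorophenyl member carries a benzene ring there, with chlorine at the ring position opposite C4, and the isopropyl member carries an isopropyl group, joined through its central carbon. In each member the sulfine is a chain of three atoms: C4, S6 and O2. C4 holds one hydrogen and the group and is double-bonded to S6, which carries the formal positive charge. O2 is bonded to S6 and carries the formal negative charge. The partner in both members is one alkyne. Its triple bond is C3-C7, with a hydrogen on C7, and C3 carries an oxazole ring, attached through the carbon between the ring oxygen and the ring nitrogen. Two bonds form: C4-C3 and O2-C7. The drawing breaks none. C4-S6 drops to a single bond, and C3-C7 becomes a double bond. The changed group stands directly on C4, an atom that gains a bond. Each product is a five-membered ring of C4, S6, O2, C7 and C3, with S6 and O2 still bonded to each other, the oxazole ring on C3, and the hydrogen and the group on C4.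

Every barrier below is computed at B3LYP-D3(BJ)/def2-SVP in the gas phase; one set of geometries, from B3LYP-D3(BJ)/def2-SVP, serves both kinds of energy, and the harmonic frequencies come from there too; at 1.0 kcal/mol or less a gap counts as too close to call; a barrier means, for both members, the height above the separated molecules; for the free energies every molecule counts as an ideal gas at 1 atm and 298.15 K; at the saddle point the two molecules move as one: of two molecules' translation and rotation only one molecule's is left, and the free energy counts that loss where the electronic energy does not.

In electronic energy the calculation gives 5.4 kcal/mol for the 4-chlorophenyl member and 6.7 kcal/mol for the isopropyl member: the 4-chlorophenyl member has the lower barrier, by 1.3 kcal/mol.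

The 4-chlorophenyl member comes to a barrier of 19.5 kcal/mol in free energy, the isopropyl member to one of 20.2 kcal/mol, a gap of 0.7 kcal/mol: too close to call.

From electronic energy to free energy the 4-chlorophenyl member's barrier moves by +14.1 kcal/mol and the isopropyl member's by +13.5 kcal/mol; the gap, the isopropyl member's barrier less the 4-chlorophenyl member's, goes from +1.3 kcal/mol to +0.7 kcal/mol: a move of 0.6 kcal/mol.

With 562 pairs of 457 reactions of this class counted, 13.5 kcal/mol is the median size of a barrier's move and 0.4 kcal/mol that of a gap's; eight of ten gaps move by 0.7 kcal/mol or less; where the gap is called in electronic energy, in 276 pairs, the order holds in free energy in 221, turns in none and is too close to call in 55; the count takes in this pair too.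

If a further pair of this class is in question, the gap in free energy is usually found within 0.7 kcal/mol of the gap in electronic energy; the barriers themselves move at least twice as far: 13.5 kcal/mol in the median against 0.4 kcal/mol; the 0.7 kcal/mol comes from the spread of the gaps' moves and says nothing of the error of the harmonic treatment.

Worked on this pair: a move of 0.6 kcal/mol, within the allowance of 0.7 kcal/mol; the pair's order, called in electronic energy, comes too close to call in free energy.

How often such an estimate holds was counted on some computed cases of the class; for further cases it may hold less often.

Oxidised sulfur needs a larger basis than def2-SVP. Outside that comparison, on the same geometries, the more reliable ωB97M-V/def2-TZVP gives electronic barriers of 16.3 kcal/mol for the 4-chlorophenyl member and 18.2 kcal/mol for the isopropyl member.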